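You asked what changes in this step, and the answer starts with the bonds, all of them visible on this drawing: `[CuH:4]<-1(<-[CH:1](=[CH2:3]1)CN1CCN(c2ccc(cc2)[C@@H]2CC(C(OCC)=O)=NO2)CC1)<-[C]1N(C=CN1c1c(cc(cc1C)C)C)c1c(C)cc(C)cc1C>>[Cu:4](<-[C]1N(c2c(cc(cc2C)C)C)C=CN1c1c(C)cc(cc1C)C)[CH2:3][CH2:1]CN1CCN(c2ccc(cc2)[C@@H]2CC(C(OCC)=O)=NO2)CC1`. As drawn, C1-H4 forms while Cu4-H4 and Cu4-C1 break. The step is the shift of a hydride from copper to the inner carbon of a bound alkene. Now read what sits on the metal. At the start Cu4 bears H4 and holds the alkene C1-C3 side-on, and the ligands of Cu4 at the start include a dimesityl imidazolylidene carbene. That alkene is terminal: C3 is its methylene end, and C1 carries a side chain. Follow the chain outward and you pass a ring with two nitrogens, then an aryl ring, and you finish at a ring of carbon, nitrogen and oxygen that bears an ethyl ester. None of those outer groups changes anywhere on the drawing. In the end structure Cu4 sits on C3 alone among the carbons of the old alkene, and C1 has taken H4 into a saturated chain. The origin of both geometries and energies is a neural network potential named OrbMol v2; the potential was trained to reproduce ωB97M-V/def2-TZVPD, and geometries and energies carry a correction from a small network, which learned at that level from related steps but from none that leave copper on the end carbon. Before the shape, let us settle what the drawing leaves open. Which way round does the alkene add, and who decided that? The direction of addition was set by the drawing and not found by the calculation, and the direction with Cu4 on C1 is not part of this account. Did any other part of the molecule get a turn? No other reactive group of the molecule was tried. The remaining steps of the cycle were not calculated. Which spin state was used? The complex was treated as a singlet at all three points. Now the shape, and keep your eye on H4 as it travels from Cu4 to C1. Cu4-H4 goes from 1.57 Å before the step to 1.62 Å in the transition state. At the transition state C1-H4 measures 1.60 Å. Turn next to the carbons. Before the step Cu4-C1 is 2.06 Å, at the saddle point 2.02 Å. C1-C3 is 1.38 Å before the step and 1.45 Å in the transition state. No bond lengths are quoted for the end, as too few were checked. Energies come last. Numbers mean gas-phase electronic energy, measured from the starting minimum. The step has to climb an 18.2 kcal/mol barrier. The path began from one initial conformer. The step ends 15.3 kcal/mol below its start, and that leaves a barrier that comes to 33.5 kcal/mol for the way back. One caution goes with these figures: zero-point energy is missing from the electronic energies, and a hydrogen moves in this step.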